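In `COC(=O)C[NH2+:5][BH3-:4].c1csc([CH:6]=[O:2])c1>>COC(=O)C[NH:5][BH2:4].c1csc([CH2:6][OH:2])c1`, N5 of the amine borane carries a methylene group bonded to a methyl ester, and C6 of the aldehyde is attached to the ring carbon next to sulfur in a five-membered thiophene ring. As drawn, from left to right, this step is a transfer of two hydrogens from an amine borane to a carbonyl group. N5 bears a formal positive charge, H5, a further hydrogen and the methylene group, and it is bonded to B4, which bears a formal negative charge and three hydrogens, H4 among them. C6 bears one hydrogen and a double bond to O2. Two bonds break, H5-N5 and B4-H4, and C6-O2 drops to a single bond. The new bonds are H5-O2 and H4-C6: the carbonyl group has become an alcohol on the thiophene ring, with two hydrogens on C6 and the former H5 on O2, while N5 now bears one hydrogen and B4 two, each with no formal charge as drawn. Barriers from the separated molecules, in electronic energy, in the gas phase, on geometries optimised at B3LYP-D3(BJ)/def2-SVP. +4.3 kcal/mol: by so much this step's barrier moves from B3LYP-D3(BJ)/def2-SVP, 2.4 kcal/mol, to B3LYP-D3(BJ)/def2-TZVP, 6.7 kcal/mol. The class's own record, 63 steps computed alike: a median move of +3.7 kcal/mol, eight of ten from +3.2 kcal/mol to +4.5 kcal/mol: this step lies inside that span. On a next step computed alike the B3LYP-D3(BJ)/def2-SVP barrier and the class's median together estimate the barrier that B3LYP-D3(BJ)/def2-TZVP would give, allowance 0.8 kcal/mol: no fewer than eight of ten counted steps lay within the allowance. Taken as it is, this step's barrier at B3LYP-D3(BJ)/def2-SVP misses the one at B3LYP-D3(BJ)/def2-TZVP by 4.3 kcal/mol; counting the median in, the sum is 6.1 kcal/mol, the distance 0.6 kcal/mol: within the allowance. The 63 steps counted do not include this step.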